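Start with what sits on the reacting atoms as drawn in `O=[N+]([O-])c1ccc[c:5](-[c:7]2[n:2][o:3][c:9](=O)[o:8]2)c1>>O=[C:9]=[O:3].O=[N+]([O-])c1ccc[c:5]([N:2]=[C:7]=[O:8])c1`. C7 is a carbon of the heterocycle, and its one substituent is the aryl group, attached through C5. C5 is the ipso carbon of a benzene ring. Both ortho positions next to it carry hydrogen. The nitro group is meta to C5: going round the benzene ring from C5, there is one unlabelled carbon bearing hydrogen, then the carbon bearing the nitro group. So the nitro group sits on no reacting atom and on no neighbour of one. N2 has no substituent: its two neighbours are C7 and O3. O3 stands between N2 and C9, and O8 stands between C9 and C7. C9 carries one group outside the ring, an unlabelled carbonyl oxygen.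

The step drawn here, read from left to right, is a loss of carbon dioxide from a dioxazolone to an isocyanate (the Lossen type).

Now the account of the step, atom by atom. The heterocycle of the reactant has five ring atoms: two carbons, one nitrogen and two oxygens. Going round it, they read C7, N2, O3, C9, O8, and back to C7. Three bonds break and one forms. N2-O3 breaks, and that opens the ring between nitrogen and oxygen. C9-O8 breaks as well, so C9 leaves with O3 and its carbonyl oxygen. C5-C7 breaks, so the aryl group leaves C7. The one new bond is C5-N2, which puts the aryl group on nitrogen. N2 keeps C7 as a neighbour throughout, so the aryl carbon C5 has exchanged a carbon partner for a nitrogen partner one atom along the ring.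

Two further bonds change in order. O3-C9 rises to a double bond, and C9 with its two oxygens is the carbon dioxide, `O=C=O`. C7-O8 rises to a double bond, and the chain C5, N2, C7, O8 is the isocyanate, `[O:8]=[C:7]=[N:2][c:5]1cccc([N+](=O)[O-])c1`. The benzene ring comes through as drawn, and the nitro group is meta to C5 on both sides of the arrow. In the product C5 bears nitrogen where the reactant has it bearing carbon.

A bond's progress is the share made of its change in Wiberg bond order from end to end of the path; the energies, electronic, in the gas phase, at B3LYP-D3(BJ)/def2-SVP, count from the minimum at the reactant end of the path. The step has a barrier of 42.3 kcal/mol and a reaction energy of -47.5 kcal/mol. At the saddle point C5-N2 measures 2.17 Å (bond order 0.15), C5-C7 measures 1.53 Å (bond order 0.85), N2-O3 measures 1.91 Å (bond order 0.36) and C9-O8 measures 2.22 Å (bond order 0.16). On the mean the four forming and breaking bonds have come 45% of their way at the saddle point; the 206 steps of its class computed alike show a median of 45%, eight of ten between 44% and 46%: this step lies at that median. Cut in two at their median reaction energy, -46.1 kcal/mol, these steps stand so: the more downhill half has its saddle points at a median of 45%, the other half at 45%: within a point of each other: in this class the two halves do not part; this step is of the more downhill half. Its class beside two others computed alike, in the order of their median reaction energies; each gives that median and the median of how far the bonds have come at the saddle points: this step's class, 206 steps: -46.1 kcal/mol, 45%; a [2+2] cycloaddition of a ketene with an alkene to a cyclobutanone, 53 steps: -28.4 kcal/mol, 41%; a [1,5]-sigmatropic hydrogen shift, 528 steps: -3.2 kcal/mol, 49%. A next step of this step's class has one point to allow for around the class's median: eight of ten or more of its steps keep within that.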